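Question: for the step `C[C:9](=O)[C:2](N)=O.C[CH2:6]C>>C[C:9](=O)[CH:6](C)C.N[CH:2]=O`, how high is the barrier, and how far does that number differ from one level of theory to the next?

Two bonds form, H6-C2 and C6-C9, and two break, C6-H6 and C2-C9. In the drawn reactants, C2 and C9 are neighbouring carbonyl carbons. C2 also carries the amino group, and C9 carries a methyl group. C6 is the central carbon of propane, with two methyl groups and the hydrogen H6. On the product side, C6 is bonded to C9 and the ketone carbonyl is kept, while C2 has taken up H6 and stands in formamide. H6 therefore passes from C6 to C2, and C6 replaces C2 on C9. At the saddle point the reacting atoms form a ring of four atoms: C2, C9, C6 and H6.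

The saddle point and the minima on both sides were optimised at B3LYP-D3(BJ)/def2-SVP in the gas phase. Every other level is a single point on those structures. How high is the barrier at the geometry's own level, what do the other two levels give, and how large are the shifts between them?

The level is B3LYP-D3(BJ)/def2-SVP in the gas phase and the energies are given in electronic energy, unless something else is named; a barrier is counted from the separated molecules. The optimisation level itself yields a 74.7 kcal/mol barrier in electronic energy above the separated molecules at B3LYP-D3(BJ)/def2-SVP in the gas phase. The next level keeps the functional and basis set and leaves out the dispersion term, and the calculation gives an 81.9 kcal/mol barrier in electronic energy above the separated molecules at B3LYP/def2-SVP//B3LYP-D3(BJ)/def2-SVP in the gas phase. The third level brings another functional and another basis set, and there the computed value is a 79.8 kcal/mol barrier in electronic energy above the separated molecules at ωB97M-V/def2-TZVP//B3LYP-D3(BJ)/def2-SVP in the gas phase.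

What separates the two sides of the reaction at these levels? In the same order, the calculation arrives at a 5.4 kcal/mol reaction energy in electronic energy between the separate, relaxed molecules of the two sides at B3LYP-D3(BJ)/def2-SVP in the gas phase. The second level yields a 6.5 kcal/mol reaction energy in electronic energy between the separate, relaxed molecules of the two sides at B3LYP/def2-SVP//B3LYP-D3(BJ)/def2-SVP in the gas phase. The third level yields a 3.6 kcal/mol reaction energy in electronic energy between the separate, relaxed molecules of the two sides at ωB97M-V/def2-TZVP//B3LYP-D3(BJ)/def2-SVP in the gas phase.

Now the shifts of the barrier, taken against the geometry's own level and in the same order. The dispersion term comes in as a piece of that level: at B3LYP-D3(BJ)/def2-SVP, in electronic energy, the D3(BJ) dispersion term lowers the barrier, counted from the separated molecules, by 7.2 kcal/mol. For the change of both functional and basis set, going from B3LYP-D3(BJ)/def2-SVP to ωB97M-V/def2-TZVP//B3LYP-D3(BJ)/def2-SVP, in electronic energy in the gas phase, raises the barrier, counted from the separated molecules, by 5.1 kcal/mol.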